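The trimethylsilyl member: `O=c1o[cH:2][cH:8][cH:5][c:4]1F.C[Si](C)(C)[C:3]#[CH:1]>>C[Si](C)(C)[C:3]1=[CH:1][C@H:2]2OC(=O)[C@:4]1(F)[CH:5]=[CH:8]2`. The hydrogen member: `O=c1o[cH:2][cH:8][cH:5][c:4]1F.[CH:3]#[CH:1]>>O=C1O[C@H:2]2[CH:8]=[CH:5][C@:4]1(F)[CH:3]=[CH:1]2`. Taken from left to right as drawn, the one reaction is a Diels-Alder reaction of a 2-pyrone with an alkyne and so is the other.

The single change between the two reactions is the group on C3: the trimethylsilyl member has a trimethylsilyl group there, the hydrogen member a hydrogen atom. On the left-hand side of each reaction stand two molecules: a pyrone ring with fluorine on C4, beside the carbonyl carbon, and a terminal alkyne built on C3 and C1. That alkyne is trimethylsilylacetylene in the trimethylsilyl member and acetylene in the hydrogen member. On the right-hand side stands one molecule, a bridged bicyclic lactone: C2 and C4 are the bridgeheads, and three two-atom bridges join them, C1 with C3, C5 with C8, and the ring oxygen with the carbonyl carbon. In both members the right-hand side has two bonds that the left-hand side lacks, C4-C3 and C2-C1, and no link between two atoms is gone. The triple bond C3-C1 drops to a double bond, C4-C5 and C8-C2 drop to single bonds, and C5-C8 rises to a double bond. The changed group sits directly on C3, an atom whose bonds change: on the left-hand side on an alkyne carbon, on the right-hand side on an alkene carbon bonded to C4, which carries the fluorine.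

Structures are not part of the comparison: reactants and products are those optimised at B3LYP-D3(BJ)/def2-SVP for both levels; either member's reaction energy is a difference between the separate, relaxed molecules of the two sides: right-hand side less left-hand side; what is compared throughout is the electronic reaction energy in the gas phase; a difference of 1.0 kcal/mol or less is too close to call; above that, the lower reaction energy is the more negative or less positive one. Taken at M06-2X/def2-TZVP, the reaction energy is -31.9 kcal/mol in the trimethylsilyl member's case and -36.8 kcal/mol in the hydrogen member's; the difference comes to 4.9 kcal/mol, and the lower value belongs to the hydrogen member. The reaction energies at ωB97M-V/def2-TZVP are -36.5 kcal/mol (the trimethylsilyl member) and -40.9 kcal/mol (the hydrogen member): the hydrogen member is lower in reaction energy by 4.4 kcal/mol. The difference, the hydrogen member's reaction energy less the trimethylsilyl member's, is what a formal exchange would cost or give: the hydrogen member's reaction forwards together with the trimethylsilyl member's backwards. On going from M06-2X/def2-TZVP to ωB97M-V/def2-TZVP the reaction energy of the trimethylsilyl member shifts by -4.6 kcal/mol, the one of the hydrogen member by -4.1 kcal/mol: the difference goes from -4.9 kcal/mol to -4.4 kcal/mol, a change of 0.5 kcal/mol. In this class, where 533 pairs of 315 reactions are counted, a reaction energy shifts by 4.8 kcal/mol in the median, a difference by 0.5 kcal/mol (sizes only); eight in ten differences change by 0.8 kcal/mol at most; for the 421 pairs that can be ranked at M06-2X/def2-TZVP, the ranking at ωB97M-V/def2-TZVP is the same in 389, reversed in none and too close to call in 32; this pair is part of that count. If a further pair from the class is to be judged, take the difference at ωB97M-V/def2-TZVP to be its value at M06-2X/def2-TZVP: within 0.8 kcal/mol of that value eight times out of ten; of the 421 ranked pairs the ranking survives in 389; for a single reaction energy the median shift is 4.8 kcal/mol, two times the difference's 0.5 kcal/mol or more; whether either level is right in itself, these counts do not say. For this pair the rule is off by 0.5 kcal/mol, a miss within the 0.8 kcal/mol that covers eight pairs in ten; the hydrogen member stays the lower member, at M06-2X/def2-TZVP and at ωB97M-V/def2-TZVP.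

How often such an estimate holds was counted on some computed cases of the class; for further cases it may hold less often.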